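What is the barrier of the step `C=C/[CH:7]=[N+:9](/C)[O-:6].C[C:8]#[C:5]C(F)F>>C=C[C@@H:7]1[N:9](C)[O:6][C:5](C(F)F)=[C:8]1C`, and which numbers can that word stand for?

Two new bonds have to be made: C7-C8 forms and O6-C5 forms. C7-N9 drops to a single bond, C8-C5 goes from a triple bond to a double bond, and N9-O6 is drawn as a single bond on both sides. N9 and O6 bear formal charges in the reactant and none in the product. C5 carries the difluoromethyl group, C8 a methyl group, C7 a vinyl group and N9 a methyl group. The product holds a ring of five atoms: C7, C8, C5, O6 and N9.

As drawn, from left to right, this step is a 1,3-dipolar cycloaddition of a nitrone to an alkyne.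

How high does the saddle point stand above the complex? What becomes of that figure as one kind of energy gives way to the next? And what do other levels give on the same geometries?

What follows is electronic energy at ωB97M-V/def2-TZVP on geometries from B3LYP-D3(BJ)/def2-SVP in the gas phase wherever nothing else is named, with each barrier counted from the complex of the two partners. The calculation places the step at a 20.2 kcal/mol barrier in electronic energy above the complex of the two partners at ωB97M-V/def2-TZVP//B3LYP-D3(BJ)/def2-SVP in the gas phase. With zero-point energy included, the step shows a 20.4 kcal/mol barrier in electronic energy with zero-point energy above the complex of the two partners at ωB97M-V/def2-TZVP//B3LYP-D3(BJ)/def2-SVP in the gas phase. Enthalpy gives a 19.3 kcal/mol barrier in enthalpy above the complex of the two partners at ωB97M-V/def2-TZVP//B3LYP-D3(BJ)/def2-SVP in the gas phase. The harmonic free energy comes out as a 23.3 kcal/mol barrier in free energy (harmonic, 1 atm) above the complex of the two partners at ωB97M-V/def2-TZVP//B3LYP-D3(BJ)/def2-SVP in the gas phase. With the low modes treated after Grimme, the free energy comes out as a 22.1 kcal/mol barrier in free energy (low modes after Grimme, 1 atm) above the complex of the two partners at ωB97M-V/def2-TZVP//B3LYP-D3(BJ)/def2-SVP in the gas phase.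

The standard state of a free energy names the reference at which each species is taken: a fixed pressure for a gas, a fixed concentration for a dissolved species. For the molar standard state, the harmonic treatment yields a 23.3 kcal/mol barrier in free energy (harmonic, 1 M) above the complex of the two partners at ωB97M-V/def2-TZVP//B3LYP-D3(BJ)/def2-SVP in the gas phase. The treatment of the low modes after Grimme yields a 22.1 kcal/mol barrier in free energy (low modes after Grimme, 1 M) above the complex of the two partners at ωB97M-V/def2-TZVP//B3LYP-D3(BJ)/def2-SVP in the gas phase.

Which figures appear when only the method of the single-point energy is exchanged? The barrier in electronic energy above the complex of the two partners in the gas phase, always with the saddle point and the minima on both sides as optimised at B3LYP-D3(BJ)/def2-SVP, comes to 19.4 kcal/mol at B3LYP-D3(BJ)/def2-SVP, 21.9 kcal/mol at B3LYP/6-31G(d), 20.6 kcal/mol at M06-2X/6-311+G(d,p), 22.3 kcal/mol at ωB97X-D/6-311+G(d,p) and 20.2 kcal/mol at ωB97M-V/def2-TZVP. Taken one at a time, going from B3LYP-D3(BJ)/def2-SVP to B3LYP/6-31G(d)//B3LYP-D3(BJ)/def2-SVP, in electronic energy in the gas phase, raises the barrier, counted from the complex of the two partners, by 2.5 kcal/mol. Next, going from B3LYP-D3(BJ)/def2-SVP to M06-2X/6-311+G(d,p)//B3LYP-D3(BJ)/def2-SVP, in electronic energy in the gas phase, raises the barrier, counted from the complex of the two partners, by 1.2 kcal/mol. Finally, going from B3LYP-D3(BJ)/def2-SVP to ωB97X-D/6-311+G(d,p)//B3LYP-D3(BJ)/def2-SVP, in electronic energy in the gas phase, raises the barrier, counted from the complex of the two partners, by 2.9 kcal/mol.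

Where does the step lead? The step shows a -31.5 kcal/mol reaction energy in electronic energy between the minima at the two ends of the path at B3LYP-D3(BJ)/def2-SVP in the gas phase. The step has a -37.8 kcal/mol reaction energy in electronic energy between the minima at the two ends of the path at ωB97M-V/def2-TZVP//B3LYP-D3(BJ)/def2-SVP in the gas phase.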